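`CC(C)(C)[C:3](=[O:5])[CH2:2][B:8]1OCCCO1`

The ketone carbon C3 of `CC(C)(C)[C:3](=[O:5])[CH2:2][B:8]1OCCCO1` bears a tert-butyl group and the carbonyl oxygen O5, and its third neighbour is the methylene carbon C2. C2 carries the boron atom B8, and the two remaining bonds of B8 go to the oxygen atoms of a ring. The reaction as drawn is `CC(C)(C)[C:3](=[O:5])[CH2:2][B:8]1OCCCO1>>CC(C)(C)[C:3]([O:5][B:8]1OCCCO1)=[CH2:2]`. As drawn, from left to right, this step is a 1,3-shift of boron from carbon to oxygen in an alpha-boryl ketone. B8-O5 forms, B8-C2 breaks, C3-O5 drops to a single bond and C2-C3 rises to a double bond.

From the structures one would expect C2, C3, O5 and B8 to come together in a cyclic arrangement. The forecaster reasoned that boron could take up lone-pair density from O5 into its empty orbital as the B8-C2 bond stretched. The two ring oxygen atoms should make boron less electrophilic and push the barrier up, while the short reach between the reacting atoms should keep it in check. The forecaster argued that a boron-oxygen bond would be stronger than a boron-carbon bond, and that this gain should outweigh trading a carbon-oxygen double bond for a carbon-carbon double bond. The oxygen-bound form should therefore lie clearly below the carbon-bound one.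

How high is the climb? In what follows, energies are given in electronic energy at ωB97M-V/def2-TZVP//B3LYP-D3(BJ)/def2-SVP in the gas phase and a barrier is counted from the reactant at its lowest located minimum, unless something else is named. The calculation finds a barrier of 26.0 kcal/mol above the reactant at its lowest located minimum, in electronic energy at ωB97M-V/def2-TZVP//B3LYP-D3(BJ)/def2-SVP in the gas phase. The blind forecast of 18.0 kcal/mol for the barrier in electronic energy above the reactant at its lowest located minimum at ωB97M-V/def2-TZVP//B3LYP-D3(BJ)/def2-SVP in the gas phase proved 8.0 kcal/mol too low.

This is one number among several for the same saddle point. Zero-point energy enters first, giving a barrier of 24.5 kcal/mol above the reactant at its lowest located minimum, in electronic energy with zero-point energy at ωB97M-V/def2-TZVP//B3LYP-D3(BJ)/def2-SVP in the gas phase. The enthalpy of activation is the enthalpy difference between the saddle point and the reactant, with zero-point and thermal energy included alongside the electronic energy. For this quantity the step has a barrier of 24.2 kcal/mol above the reactant at its lowest located minimum, in enthalpy at ωB97M-V/def2-TZVP//B3LYP-D3(BJ)/def2-SVP in the gas phase. Free energy in its harmonic form comes next, with a barrier of 25.1 kcal/mol above the reactant at its lowest located minimum, in free energy (harmonic, 1 atm) at ωB97M-V/def2-TZVP//B3LYP-D3(BJ)/def2-SVP in the gas phase. The treatment of the low modes then yields a barrier of 24.9 kcal/mol above the reactant at its lowest located minimum, in free energy (low modes after Grimme, 1 atm) at ωB97M-V/def2-TZVP//B3LYP-D3(BJ)/def2-SVP in the gas phase. The standard state is the remaining choice, and here the step has a barrier of 24.9 kcal/mol above the reactant at its lowest located minimum, in free energy (low modes after Grimme, 1 M) at ωB97M-V/def2-TZVP//B3LYP-D3(BJ)/def2-SVP in the gas phase.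

The count also has a second possible starting point, the minimum that the path itself reaches on the reactant side. Counted from there, the step has a barrier of 25.6 kcal/mol above the minimum at the reactant end of the path, in electronic energy at ωB97M-V/def2-TZVP//B3LYP-D3(BJ)/def2-SVP in the gas phase.

Where does the step lead? The isolated species show a reaction energy that comes to -9.7 kcal/mol between the reactant and the product, each at its lowest located minimum, in electronic energy at ωB97M-V/def2-TZVP//B3LYP-D3(BJ)/def2-SVP in the gas phase. The blind forecast of -9.0 kcal/mol for the reaction energy in electronic energy between the reactant and the product, each at its lowest located minimum at ωB97M-V/def2-TZVP//B3LYP-D3(BJ)/def2-SVP in the gas phase proved 0.7 kcal/mol too high, which counts as a hit. The path has a reaction energy that comes to -10.1 kcal/mol between the minima at the two ends of the path, in electronic energy at ωB97M-V/def2-TZVP//B3LYP-D3(BJ)/def2-SVP in the gas phase. The same path shows a reaction energy that comes to -10.7 kcal/mol between the minima at the two ends of the path, in electronic energy at B3LYP-D3(BJ)/def2-SVP in the gas phase.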